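The bonds to be made in `CCOC(=O)/[C:5](C)=[S+:3]/[O-:8].C[C:9]#[C:2]Br>>CCOC(=O)[C@:5]1(C)[S:3][O:8][C:9](C)=[C:2]1Br` are C5-C2 and O8-C9. The step drawn here, read from left to right, is a 1,3-dipolar cycloaddition of a sulfine (a thiocarbonyl oxide) to an alkyne. This sulfine has two forms, and this step starts from the one with the larger group on carbon across from the oxygen; its barrier and reaction energy count from that form alone. Partner A is `CCOC(=O)/[C:5](C)=[S+:3]/[O-:8]`, which bears S3, C5 and O8, and partner B is `C[C:9]#[C:2]Br`, which bears C2 and C9.

On the drawing, C5 carries a methyl group and the ester group and is doubly bonded to S3, which bears the formal positive charge. O8, attached to S3, bears the formal negative charge. C2 carries bromine, C9 carries a methyl group, and a triple bond joins the two. No bond is drawn as breaking outright, and every atom of both molecules stays in the product. C5-S3 drops to a single bond, and the triple bond C2-C9 ends as a double bond. The two ends of the chain C5, S3, O8 each meet one carbon of the triple bond: C5 meets the bromine-bearing C2, and O8 meets the methyl-bearing C9. The product is a ring of five atoms.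

The drawing leaves several questions open. Which partner gives electrons to the other? How far have the new bonds come at the transition state, and where does that point lie between the two ends of the path? How high is the barrier, and where does the step end?

On the electron question, the frontier orbitals offer one measure: the gap from the HOMO of partner A to the LUMO of partner B at B3LYP-D3(BJ)/def2-SVP, 7.4 eV, is larger than the gap from the HOMO of partner B to the LUMO of partner A at B3LYP-D3(BJ)/def2-SVP, 4.0 eV.

The saddle point itself has a single imaginary frequency of 415i cm-1. Its reacting atoms form a ring of five atoms, and the ester carbonyl group is s-trans to the reacting C5-S3 double bond. How long are the new contacts there? The optimised structure has lengths of 2.24 Å for C5-C2 and 2.20 Å for O8-C9 at the transition state, and the other end of the path has a C5-C2 distance of 1.51 Å at the product end of the path and an O8-C9 distance of 1.36 Å.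

How far has each bond changed? By bond order is meant the Wiberg bond order in the IAO basis, by charge the IAO charge, at B3LYP-D3(BJ)/def2-SVP. The bond order of C5-C2 at the transition state, 0.32, and that of O8-C9, 0.27, are about the same, and the two forming bonds have made 29% of their change in bond order on average at the transition state. The same structure has a bond order of 1.28 for C5-S3, a bond order of 2.39 for C2-C9 and a bond order of 1.17 for S3-O8. The transition state is early. Does anything on the path divide these changes into separate stages? Along the path the bonds change in one stage.

Only now does the height of that point come in. The setting, unless another is named: electronic energy, ωB97M-V/def2-TZVP//B3LYP-D3(BJ)/def2-SVP, the gas phase, with a barrier measured from the separated molecules. The climb to the transition state comes out as a 23.6 kcal/mol barrier above the separated molecules, in electronic energy at ωB97M-V/def2-TZVP//B3LYP-D3(BJ)/def2-SVP in the gas phase. Beyond the saddle point lies the product, and for the whole step the calculation has a reaction energy that comes to -55.3 kcal/mol between the separate, relaxed molecules of the two sides, in electronic energy at ωB97M-V/def2-TZVP//B3LYP-D3(BJ)/def2-SVP in the gas phase.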